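`c1coc(/[CH:3]=[CH:8]/[CH2:4][S:1][C:5]#[N:6])n1`

Which groups sit on the reacting atoms? C4 is a methylene carbon bound to S1, and S1 carries the cyano group, C5 and N6. C8 joins C4 to C3 through a carbon-carbon double bond to C3. C3 bears the oxazole ring, a five-membered ring with one oxygen and one nitrogen.

The reaction as drawn is `c1coc(/[CH:3]=[CH:8]/[CH2:4][S:1][C:5]#[N:6])n1>>c1coc([C@@H:3]([N:6]=[C:5]=[S:1])[CH:8]=[CH2:4])n1`.

As drawn, from left to right, this step is a [3,3]-sigmatropic rearrangement of an allylic cyanate or thiocyanate to an isocyanate or isothiocyanate.

What has to change? N6-C3 forms and S1-C4 breaks. C8-C3 drops to a single bond, and C4-C8 rises to a double bond. C5-S1 gains double-bond character, and C5-N6 drops from a triple to a double bond. The reacting atoms form a ring of six atoms at the transition state. In the product C3 carries the oxazole ring, N6 and a vinyl group made of C8 and C4.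

What should the ring do to the energies? The forecaster reasoned that conjugation with the ring gave the reactant extra stabilization. It expected that stabilization to be lost in the product. The forecaster expected a barrier somewhat above that of unsubstituted allylic cases because of this loss. The forecaster argued that the isothiocyanate was the preferred arrangement. It expected a moderately exothermic reaction tempered by the same loss.

How high is the barrier? Unless something else is named, an energy here is an electronic energy at ωB97M-V/def2-TZVP on geometries from B3LYP-D3(BJ)/def2-SVP in the gas phase and a barrier is counted from the reactant at its lowest located minimum. Passing the saddle point costs a barrier of 27.8 kcal/mol in electronic energy above the reactant at its lowest located minimum at ωB97M-V/def2-TZVP//B3LYP-D3(BJ)/def2-SVP in the gas phase.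

The blind forecast of 26.0 kcal/mol for the barrier in electronic energy above the reactant at its lowest located minimum at ωB97M-V/def2-TZVP//B3LYP-D3(BJ)/def2-SVP in the gas phase turned out 1.8 kcal/mol too low, which counts as a hit.

What do the other kinds of energy say? With the vibrational zero point included, the step has a barrier of 27.3 kcal/mol in electronic energy with zero-point energy above the reactant at its lowest located minimum at ωB97M-V/def2-TZVP//B3LYP-D3(BJ)/def2-SVP in the gas phase. The next kind gives a barrier of 26.8 kcal/mol in enthalpy above the reactant at its lowest located minimum at ωB97M-V/def2-TZVP//B3LYP-D3(BJ)/def2-SVP in the gas phase.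

The next kind is the one that governs the rate of a step: the cost of reaching the saddle point once heat and disorder are both counted. Here the step has a barrier of 28.5 kcal/mol in free energy (harmonic, 1 atm) above the reactant at its lowest located minimum at ωB97M-V/def2-TZVP//B3LYP-D3(BJ)/def2-SVP in the gas phase. The treatment of the low modes is the next choice, and it yields a barrier of 28.0 kcal/mol in free energy (low modes after Grimme, 1 atm) above the reactant at its lowest located minimum at ωB97M-V/def2-TZVP//B3LYP-D3(BJ)/def2-SVP in the gas phase. The standard state comes next, with a barrier of 28.5 kcal/mol in free energy (harmonic, 1 M) above the reactant at its lowest located minimum at ωB97M-V/def2-TZVP//B3LYP-D3(BJ)/def2-SVP in the gas phase and a barrier of 28.0 kcal/mol in free energy (low modes after Grimme, 1 M) above the reactant at its lowest located minimum at ωB97M-V/def2-TZVP//B3LYP-D3(BJ)/def2-SVP in the gas phase. At B3LYP-D3(BJ)/def2-SVP in the gas phase, free energy (harmonic, 1 atm) in place of electronic energy moves the barrier, counted from the reactant at its lowest located minimum, by 0.7 kcal/mol: the two values count as about the same.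

From where is the barrier counted? The minimum at the reactant end of the path is a starting point of its own, and the count from there gives a barrier of 27.8 kcal/mol in electronic energy above the minimum at the reactant end of the path at ωB97M-V/def2-TZVP//B3LYP-D3(BJ)/def2-SVP in the gas phase.

Where does the step lead? The path shows a reaction energy that comes to 2.7 kcal/mol in electronic energy between the minima at the two ends of the path at ωB97M-V/def2-TZVP//B3LYP-D3(BJ)/def2-SVP in the gas phase. The same path has a reaction energy that comes to -2.6 kcal/mol in electronic energy between the minima at the two ends of the path at B3LYP-D3(BJ)/def2-SVP in the gas phase. The step has a reaction energy that comes to 1.5 kcal/mol in electronic energy between the reactant and the product, each at its lowest located minimum at ωB97M-V/def2-TZVP//B3LYP-D3(BJ)/def2-SVP in the gas phase.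

The blind forecast of -8.0 kcal/mol for the reaction energy in electronic energy between the reactant and the product, each at its lowest located minimum at ωB97M-V/def2-TZVP//B3LYP-D3(BJ)/def2-SVP in the gas phase turned out 9.5 kcal/mol too low.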